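Look at the groups on the reacting atoms in `CO/[CH:9]=[CH:6]/[CH:3]=[CH2:1].COC[CH:5]=[O:7]>>COC[C@H:5]1[C@H:9](OC)[CH:6]=[CH:3][CH2:1][O:7]1`. What does the left side hold? `[CH2:1]=[CH:3]/[CH:6]=[CH:9]/OC` is a chain of four carbons, C9, C6, C3 and C1, with double bonds C9-C6 and C3-C1. A methoxy group sits on C9, and C1 is a bare methylene end. Its partner `COC[CH:5]=[O:7]` is an aldehyde: C5 is double-bonded to O7 and carries one hydrogen and a methoxymethyl group. As drawn, from left to right, this step is a hetero-Diels-Alder reaction of a diene with a heterodienophile.

What stands on the right? You find one molecule, `COC[C@@H:5]1[O:7][CH2:1][CH:3]=[CH:6][C@H:9]1OC`, a six-membered ring of five carbons and one oxygen. Every atom of the two molecules reappears in it, and nothing is split off. Which end of the chain meets which atom of the aldehyde? The methoxy-bearing end meets the aldehyde carbon: C9-C5 forms. The methylene end meets the oxygen: C1-O7 forms. What is gone from the left side? C5-O7 drops to a single bond, and so do C9-C6 and C3-C1. C6-C3 rises to a double bond. And what do the new bonds leave at the reacting atoms? The methoxymethyl group on C5 and the methoxy group on C9 stand on adjacent ring atoms, and both of these atoms are drawn as stereocentres.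

Each reaction energy is the difference between the separate, relaxed molecules of the two sides: what the product side has, less what the reactant side has; a single level serves throughout, B3LYP-D3(BJ)/def2-SVP in the gas phase, for geometries and harmonic frequencies too; in this class two molecules become one; free energies are for ideal gases at 298.15 K, each species at 1 atm. This step's reaction energy: -21.5 kcal/mol in electronic energy, -2.6 kcal/mol in free energy; the correction is +18.9 kcal/mol. Two molecules end as one, so free motion has turned into vibration: the entropy term alone comes to +15.1 kcal/mol; the remaining +3.8 kcal/mol of the correction comes from zero-point energy and thermal enthalpy. For the 22,021 computed steps of whatever class in which two molecules become one, the largest with 28 non-hydrogen atoms, the correction has a median of +18.1 kcal/mol, and four in five lie between +16.1 kcal/mol and +19.7 kcal/mol; without a class to go by, the estimate is the electronic reaction energy plus 18.1 kcal/mol, give or take 2.0 kcal/mol. The margin is too narrow for some kinds of joining, though, whose correction is only about 15 kcal/mol. Among 648 counted steps of this class the median correction is +18.7 kcal/mol; +17.1 kcal/mol to +19.4 kcal/mol holds four in five; this step's own correction lies inside that range. The class's rule gives a further step's reaction energy in free energy as its electronic reaction energy plus 18.7 kcal/mol, give or take 1.6 kcal/mol, as far as that range reaches from the median; what the margin covers is the correction's spread, not the error of a reaction energy. Here the rule by the count of molecules yields -3.4 kcal/mol and the calculation -2.6 kcal/mol: a gap of 0.8 kcal/mol, inside that rule's margin of 2.0 kcal/mol. The class's rule yields -21.5 kcal/mol plus 18.7 kcal/mol, that is -2.8 kcal/mol, and leaves 0.2 kcal/mol to the computed -2.6 kcal/mol: inside the class's margin of 1.6 kcal/mol; here the class's rule comes nearer.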